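The reactant `C=[CH:7][N@@H+:6](C)[O-:9]` carries a formal positive charge on N6 and a formal negative charge on O9. N6 is bonded to O9, to the vinyl carbon C7, to a methyl group and to one hydrogen. In the product `C=[CH:7][O:9][NH:6]C` both formal charges are gone, and O9 stands between C7 and N6.

Which bonds must change to get from one drawing to the other? C7-O9 forms and N6-C7 breaks. The nitrogen-oxygen bond is drawn single on both sides. The vinyl group therefore moves from nitrogen to the neighbouring oxygen, and the reacting atoms N6, C7 and O9 form a ring of three atoms at the transition state.

How high is the barrier of such a shift, if nothing has yet been worked out for the case itself? A collection of related reactions can supply a starting number, and it has to be said what that collection is.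

The class is defined by the bonds that form and break (C7-O9 forms, and N6-C7 breaks), by one reactant molecule and by the RGD1 data set, computed anew at B3LYP-D3(BJ)/def2-SVP; nothing else is shared by rule. The numbers of the class are counted over the 47 reactions of this class from the RGD1 data set that we have computed anew, each with a path of our own that joins its two ends.

Before a number is borrowed, a convention for the energies is needed: energies are given in electronic energy at ωB97M-V/def2-TZVP//B3LYP-D3(BJ)/def2-SVP in the gas phase, unless something else is named, and a barrier is counted from the minimum at the reactant end of the path.

How close does the card come when it is tested on its own members? The test yields a mean absolute error of 8.0 kcal/mol for the card's own estimate of the barrier in electronic energy (the median of the other members), each member left out in turn. As a count of the close hits, for 15% of the members the left-out estimate lies within two kcal/mol of the calculated barrier.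

Where does the class lie, and how wide is it? The anchor is a median barrier of the class of 27.2 kcal/mol in electronic energy above the minimum at the reactant end of the path. The spread around it is marked by a 10th-percentile barrier of the class of 18.2 kcal/mol and by a 90th-percentile barrier of the class of 35.3 kcal/mol.

What does the card say for the vinyl shift drawn above, and how did it do? Held against the computed value, the class card's estimate of 26.9 kcal/mol for the barrier in electronic energy above the minimum at the reactant end of the path at ωB97M-V/def2-TZVP//B3LYP-D3(BJ)/def2-SVP in the gas phase, made without this reaction, came out 4.5 kcal/mol too low.

What are the energies of this reaction itself? The calculation finds a barrier of 31.4 kcal/mol in electronic energy above the minimum at the reactant end of the path at ωB97M-V/def2-TZVP//B3LYP-D3(BJ)/def2-SVP in the gas phase. From end to end of the path it gives a reaction energy of -21.8 kcal/mol in electronic energy between the minima at the two ends of the path at ωB97M-V/def2-TZVP//B3LYP-D3(BJ)/def2-SVP in the gas phase.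

Where on the path does the saddle point stand, and which of the two bonds has come further there? For the wording on bonds, bond orders are Wiberg bond orders in the IAO basis, at B3LYP-D3(BJ)/def2-SVP. As to the place, the saddle point is early. Of the two changing bonds, at the transition state, C7-O9 is further along than N6-C7.

What remains is the geometry of the three-atom ring. For the breaking bond the transition states of the class show a median N6-C7 length of 1.59 Å at the transition states of the class and a 10th-percentile N6-C7 length of 1.53 Å. For the forming bond of this reaction, the class card's estimate of 1.71 Å for C7-O9 at the transition state, made without this reaction, came out 0.06 Å too long. For the breaking bond, the class card's estimate of 1.59 Å for N6-C7 at the transition state, made without this reaction, came out 0.03 Å too long. The optimised saddle point itself has 1.65 Å for C7-O9 and 1.56 Å for N6-C7 at the transition state.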